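`C=C[C:3]#[N+:9][O-:5].C/[CH:7]=[N:8]/c1ccc(Cl)cc1`

Two bonds have to be made, C3-N8 and O5-C7, and no bond has to break outright in this step: `C=C[C:3]#[N+:9][O-:5].C/[CH:7]=[N:8]/c1ccc(Cl)cc1>>C=C[C:3]1=[N:9][O:5][C@H:7](C)[N:8]1c1ccc(Cl)cc1`. The step drawn here, read from left to right, is a 1,3-dipolar cycloaddition of a nitrile oxide to an imine.

The nitrile oxide `C=C[C:3]#[N+:9][O-:5]` brings three of the reacting atoms in a row: C3, N9 and O5. C3 is triple-bonded to N9 and carries a vinyl group, whose carbon-carbon double bond stays untouched in the reaction as drawn. N9 bears the formal positive charge and O5 the formal negative one. The imine `C/[CH:7]=[N:8]/c1ccc(Cl)cc1` brings the other two reacting atoms, C7 and N8, joined by a double bond and drawn as the E isomer. C7 carries a methyl group and one hydrogen. N8 carries a benzene ring with a chlorine atom para to the nitrogen.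

Now pair the two molecules up. O5, the oxygen end of the nitrile oxide, bonds to C7, the imine carbon, and this is the new O5-C7 bond. C3, the carbon end, bonds to N8, the imine nitrogen, and this is the new C3-N8 bond. N8-C7 drops to a single bond. C3-N9, a triple bond in the nitrile oxide, is a double bond in the product. N9-O5 is drawn as a single bond on both sides of the arrow, and it carries formal charges on the left side alone.

The product `C=C[C:3]1=[N:9][O:5][C@H:7](C)[N:8]1c1ccc(Cl)cc1` is an uncharged five-membered ring of C3, N9, O5, C7 and N8. C3 keeps its vinyl group, and C7 is a new stereocentre, drawn as one enantiomer.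

The geometries come from B3LYP-D3(BJ)/def2-SVP; the barriers, electronic energies in the gas phase, count from the separated molecules. 3.9 kcal/mol at B3LYP-D3(BJ)/def2-SVP, 7.9 kcal/mol at ωB97M-V/def2-TZVP: this step's barrier moves by +4.0 kcal/mol between the two. For that change the class's median is +4.3 kcal/mol over 50 steps computed alike; eight of ten lie between +3.3 kcal/mol and +5.4 kcal/mol; this step lies inside that span. In eight of ten or more of these steps the class's median, added to the barrier at B3LYP-D3(BJ)/def2-SVP, gave the barrier at ωB97M-V/def2-TZVP to within 1.1 kcal/mol: on a next step of the class computed alike allow for that much. This step's own sum, 8.2 kcal/mol, misses its barrier at ωB97M-V/def2-TZVP by 0.3 kcal/mol: within the allowance; taken as it is, the barrier at B3LYP-D3(BJ)/def2-SVP misses that at ωB97M-V/def2-TZVP by 4.0 kcal/mol; this step is one of the 50 steps counted.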